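`CC(=O)N(C)c1ccc([C:9]2=[CH:7][C:3](=[O:8])[C:10](=[O:4])[O:6]2)cc1`

Notes to self, starting from the drawing. C9 carries an aryl group, a benzene ring whose para position holds a nitrogen bearing a methyl and an acetyl group. C9 is also bonded to the ring oxygen O6 and to C7, and C7 carries the one hydrogen among the reacting atoms. C3 and C10 are bonded to each other and both are carbonyl carbons, with O8 on C3 and O4 on C10. O6 is bonded to C10, which completes a five-membered ring. The reaction as drawn: `CC(=O)N(C)c1ccc([C:9]2=[CH:7][C:3](=[O:8])[C:10](=[O:4])[O:6]2)cc1>>CC(=O)N(C)c1ccc([C:9]([CH:7]=[C:3]=[O:8])=[O:6])cc1.[C-:10]#[O+:4]`. The step drawn here, read from left to right, is a loss of carbon monoxide from a furan-2,3-dione to an alpha-oxoketene.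

One molecule goes in and two come out. Two bonds break: O6-C10 and C10-C3. Both are bonds to C10, the carbon that leaves with O4 as a separate molecule. In the reactant C10-O4 is drawn as a double bond. In carbon monoxide C10 and O4 are joined by a triple bond, with a formal negative charge on C10 and a formal positive charge on O4. O6-C9 rises to a double bond, which makes C9 the ketone carbon of the product, bonded to the aryl group and C7. C7-C9 drops to a single bond. C3-C7 rises to a double bond. C3 ends up bonded to C7 and O8 alone, as the central carbon of the ketene unit. The product is an open chain running O6, C9, C7, C3, O8.

The barriers told here are electronic energies, all at B3LYP-D3(BJ)/def2-SVP; every structure stays as optimised in the gas phase; a solvent model changes the energy alone; the zero of every barrier is the reactant at its lowest located minimum. From the gas phase to a conductor-like polarizable continuum model of toluene this step's barrier goes from 28.5 kcal/mol to 30.4 kcal/mol: the change of medium shifts the barrier by +1.9 kcal/mol. In the class as counted, 368 steps, eight of ten shifts lie from +0.9 kcal/mol to +2.0 kcal/mol, around a median of +1.7 kcal/mol; this step belongs to those counted and lies within that span. As for a further step of this class, the barrier in the gas phase plus 1.7 kcal/mol serves as the estimate of the one in the conductor-like model of toluene, in most cases within 0.8 kcal/mol (so far does the span reach from its median); that margin is on the change of medium alone. Carried out on this step, the rule gives 28.5 kcal/mol plus 1.7 kcal/mol, that is 30.2 kcal/mol; the calculation in the conductor-like model of toluene gives 30.4 kcal/mol; the two lie 0.2 kcal/mol apart, inside the margin; had nothing been added, 1.9 kcal/mol would lie between the two.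

How often such an estimate holds was counted on some computed cases of the class; for further cases it may hold less often.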